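`CC(=O)[N-:3]/[N+:1](C)=[N:6]/C(F)F.N#CC[C:9]#[CH:8]>>CC(=O)[N:3]1[N:1](C)[N:6](C(F)F)[C:9](CC#N)=[CH:8]1`

`CC(=O)[N-:3]/[N+:1](C)=[N:6]/C(F)F.Cl[C:9]#[CH:8]>>CC(=O)[N:3]1[N:1](C)[N:6](C(F)F)[C:9](Cl)=[CH:8]1`

The pair shown is made of two reactions of a single class: each time, from left to right as drawn, a 1,3-dipolar cycloaddition of an azimine to an alkyne.

One change between the two structures: the group on C9 is a cyanomethyl group in the cyanomethyl member and a chlorine atom in the chloro member. Left-hand side, both members: two separate molecules. One is the same azimine in each, an open chain of N3, N1 and N6. N3 carries the acetyl group and a formal negative charge, N1 carries a methyl group and a formal positive charge, N1 and N6 share a double bond, and N6 carries the difluoromethyl group. The other molecule is a terminal alkyne, with C8 and C9 joined by a triple bond, hydrogen on C8 and the varied group on C9.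

Right-hand side, both members: one molecule, a five-membered ring of N3, N1, N6, C9 and C8, with neither formal charge left. Two bonds form, N6-C9 and N3-C8, and these close the ring. N6-N1 drops to a single bond. C9-C8 drops to a double bond. No drawn connection between atoms is gone outright.

On the left-hand side the varied group stands on C9, one end of the alkyne and an atom whose bonds change. On the right-hand side it stands on that same C9, now a ring atom bonded to N6 and double-bonded to C8. In the chloro member, chlorine itself is the atom attached to C9. In the cyanomethyl member, the methylene carbon is the atom attached to C9, and the cyano group lies one carbon away from C9, off the ring.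

A reaction energy is, for both members, the difference between the separate, relaxed molecules of the two sides, left-hand side subtracted from right-hand side; only the level changes; the reaction energies stay electronic and in the gas phase; the four numbers rest on the structures optimised at B3LYP-D3(BJ)/def2-SVP; which member has the lower, that is the more negative, reaction energy is said only for differences above 1.0 kcal/mol. At B3LYP/def2-SVP the cyanomethyl member shows a reaction energy of -61.7 kcal/mol, the chloro member one of -63.5 kcal/mol, so that the chloro member lies 1.8 kcal/mol lower. Taken at B3LYP-D3(BJ)/def2-SVP, the reaction energy is -70.0 kcal/mol in the cyanomethyl member's case and -71.0 kcal/mol in the chloro member's; the two differ by 1.0 kcal/mol: too close to call. On paper, the chloro member's reaction forwards and the cyanomethyl member's backwards add up to an exchange, whose energy is the chloro member's reaction energy less the cyanomethyl member's. Putting B3LYP-D3(BJ)/def2-SVP in place of B3LYP/def2-SVP shifts the cyanomethyl member's reaction energy by -8.3 kcal/mol and the chloro member's by -7.5 kcal/mol; the difference reads -1.8 kcal/mol at B3LYP/def2-SVP and -1.0 kcal/mol at B3LYP-D3(BJ)/def2-SVP and so changes by 0.8 kcal/mol. From 390 reactions of this class 590 pairs were formed and counted: a pair's difference changes by a median of 0.5 kcal/mol, against 8.0 kcal/mol for a reaction energy alone, both as sizes; in eight pairs out of ten the change is 0.9 kcal/mol or less; ranking is possible at B3LYP/def2-SVP for 477 pairs: at B3LYP-D3(BJ)/def2-SVP the ranking comes out the same in 439, opposite in none, too close to call in 38; the pairs counted for the class include this pair. In the case of one more pair from this class, the difference at B3LYP/def2-SVP serves as the estimate at B3LYP-D3(BJ)/def2-SVP, to within 0.9 kcal/mol eight times out of ten; the lower member stays the lower in 439 of 477 pairs that can be ranked; one reaction energy alone shifts by 8.0 kcal/mol in the median, at least double the 0.5 kcal/mol of a difference; agreement between the two settings is counted; the accuracy of either level is a separate matter. Carried over unchanged, this pair's difference would be off by 0.8 kcal/mol, within the 0.9 kcal/mol allowed; at B3LYP/def2-SVP the lower reaction energy belongs to the chloro member; at B3LYP-D3(BJ)/def2-SVP the call is too close.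

How often such an estimate holds was counted on some computed cases of the class; for further cases it may hold less often.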